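Exam question: for the step `C[C:8]#[N+:1][N-:2]c1ccccc1.C[C:6]#[C:4]CO>>C[c:8]1[n:1][n:2](-c2ccccc2)[c:4](CO)[c:6]1C`, which bonds have to change, and how high is its barrier in each setting of the calculation?

Two bonds have to be made, C8-C6 and N2-C4, and no bond breaks outright. C8-N1 and C6-C4 are the two bonds whose order changes: each is drawn as a triple bond in a reactant and stands as a ring bond in the product.

Now the structures. The left-hand reactant is a nitrile imine, a chain of C8, N1 and N2. C8 carries a methyl group and is triple-bonded to N1, N1 bears the formal positive charge, and N2 bears the formal negative charge and a phenyl group. The other reactant is an alkyne with two different ends: C6 carries a methyl group, and C4 carries a hydroxymethyl group. The chain has two ends, C8 and N2, and the alkyne has two ends, C6 and C4, so one pair of new bonds joins these four atoms into a ring with N1 between them. The drawn product settles which end goes to which: C8 is bonded to C6, the carbon with the methyl group, and N2 is bonded to C4, the carbon with the hydroxymethyl group.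

The product is a pyrazole, a five-membered ring of three carbons and two adjacent nitrogens. Around the ring as drawn the atoms run C8, N1, N2, C4, C6 and back to C8. Three of these ring atoms come from the nitrile imine and two from the alkyne. The methyl groups end on C8 and C6, the phenyl group on N2 and the hydroxymethyl group on C4, each joined as in its reactant. C8-C6 and N2-C4 form in the same step, with one saddle point between the reactants and the pyrazole. What remains is the cost of reaching that saddle point.

No structure was relaxed in a solvent: each number there rests on single points at the gas-phase geometries and is set against the gas phase; energies are electronic, at B3LYP-D3(BJ)/def2-SVP, the barrier counted from the complex of the two partners; 0.5 kcal/mol or less counts as about the same. For this step the calculation finds a barrier of 11.3 kcal/mol in the gas phase. In the conductor-like model acetonitrile raises the barrier by 2.4 kcal/mol and toluene raises it by 1.3 kcal/mol. In SMD acetonitrile raises the barrier by 2.9 kcal/mol and toluene raises it by 1.7 kcal/mol. The conductor-like model and SMD lie within 0.5 kcal/mol of each other in the barrier, for each solvent. The charges are IAO charges. The labelled atoms are C8, N1 and N2 of the nitrile imine and C6 and C4 of the alkyne, the atoms at which C8-C6 and N2-C4 form and at which C8-N1 and C6-C4 pass from triple bonds to ring bonds. At the transition state the labelled atoms bear 0.14 e less charge, signs aside, than at the reactant end of the path. In every 100 steps computed alike whose labelled atoms bear over 0.10 e less charge, signs aside, at the transition state, acetonitrile in the conductor-like model lowers the barrier in 31, raises it in 33 and leaves it about the same in 36: this step belongs to the 33 with the higher barrier; in SMD acetonitrile raises this step's barrier.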